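`C[C:8](C)=[N+:7]=[N-:5].CCC[C:4](C)=[CH2:1]`

What does putting a propanoyl group in place of a propyl group on C4 do to the barrier of this ring closure, and what differs at its transition state?

The propyl member is drawn as `C[C:8](C)=[N+:7]=[N-:5].CCC[C:4](C)=[CH2:1]>>CCC[C@:4]1(C)[N:5]=[N:7][C:8](C)(C)[CH2:1]1`, and the propanoyl member as `C[C:8](C)=[N+:7]=[N-:5].CCC(=O)[C:4](C)=[CH2:1]>>CCC(=O)[C@:4]1(C)[N:5]=[N:7][C:8](C)(C)[CH2:1]1`. In both, the diazo compound has two methyl groups on C8, and C1 is the unsubstituted methylene end of the alkene. C4 carries a methyl group and the group that varies. That group therefore sits directly on an atom that gains a bond. C8-C1 and N5-C4 form, and C1-C4 and N7-C8 drop to single bonds. The product is a ring of five atoms.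

The forecaster reasoned that the carbon end of the diazo compound would seek the most electrophilic alkene carbon. It expected the carbonyl of the propanoyl group to withdraw electron density from the double bond and to concentrate electrophilic character on C1. The alkene of the propyl member was expected to be a poor partner for the diazo compound. The forecaster expected the propanoyl member to have the lower barrier and put a figure on the gap between the two members.

What follows is electronic energy at ωB97M-V/def2-TZVP on geometries from B3LYP-D3(BJ)/def2-SVP in the gas phase, with each barrier counted from the separated molecules, wherever nothing else is named. The blind forecast that the propanoyl member would have the lower barrier holds: the barrier in electronic energy above the separated molecules at ωB97M-V/def2-TZVP//B3LYP-D3(BJ)/def2-SVP in the gas phase for the propanoyl member, 5.4 kcal/mol, is lower than that for the propyl member, 13.3 kcal/mol. On the size of the gap, the blind forecast of 5.0 kcal/mol for the gap by which the propanoyl member would lie below the other, both barriers taken in electronic energy above the separated molecules at ωB97M-V/def2-TZVP//B3LYP-D3(BJ)/def2-SVP in the gas phase, came out 2.9 kcal/mol too small. In the calculation, the barrier in electronic energy above the separated molecules at ωB97M-V/def2-TZVP//B3LYP-D3(BJ)/def2-SVP in the gas phase of the propyl member lies 7.9 kcal/mol above that of the propanoyl member.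

The transition states come next, and for these the charges are IAO charges and the bond orders are of Wiberg's kind, in the IAO basis, at B3LYP-D3(BJ)/def2-SVP. The transition state is early in both members.

The varied group stands on C4, the atom that receives N5. The bond to ask about next is N5-C4. The share of its change in bond order that N5-C4 has made at the transition state of the propanoyl member, 20%, is smaller than that at the transition state of the propyl member, 28%. Within the propanoyl member, at the transition state of the propanoyl member, N5-C4 is less advanced than C8-C1.

C8 and C1 carry the same groups in both members. The two members are about the same in the share of its change in bond order that C8-C1 has made and the charge on C8, all at the transition state.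

The charges on the atoms of the new bond to the varied carbon are the next question. At C4, the charge on C4 at the transition state of the propyl member, 0.01 e, is more positive than that at the transition state of the propanoyl member, -0.07 e. At N5, the charge on N5 at the transition state of the propyl member, -0.13 e, is more negative than that at the transition state of the propanoyl member, -0.10 e.

Where does the step end? For the two products, the reaction energy in electronic energy between the separate, relaxed molecules of the two sides at ωB97M-V/def2-TZVP//B3LYP-D3(BJ)/def2-SVP in the gas phase for the propyl member, -44.4 kcal/mol, is lower than that for the propanoyl member, -42.5 kcal/mol. On the geometries' own footing, the barrier in electronic energy above the separated molecules at B3LYP-D3(BJ)/def2-SVP in the gas phase for the propyl member, 10.4 kcal/mol, is higher than that for the propanoyl member, 1.5 kcal/mol.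

The methylene end remains. At C1, the charge on C1 at the transition state of the propanoyl member, -0.26 e, is more positive than that at the transition state of the propyl member, -0.32 e.

And the charge on C1 at the transition state: how does it go with the barrier?

In this pair the lower barrier in electronic energy above the separated molecules at ωB97M-V/def2-TZVP//B3LYP-D3(BJ)/def2-SVP in the gas phase goes with the less negative charge on C1 at the transition state.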